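`CC[C:1](=O)[O:9]/[CH:7]=[N:3]/C(F)F`

N3-C1 is the bond to be made and O9-C1 the bond to be broken in `CC[C:1](=O)[O:9]/[CH:7]=[N:3]/C(F)F>>CC[C:1](=O)[N:3](C(F)F)[CH:7]=[O:9]`.

As drawn, from left to right, this step is a Mumm rearrangement.

What is the molecule on the left? A propanoyl group, with C1 as its carbonyl carbon, is joined through O9 to C7. C7 bears one hydrogen and stands in a double bond to N3, and N3 carries a difluoromethyl group.

What is the molecule on the right? It is an imide, in which N3 has three carbon neighbours: C1, C7 and the difluoromethyl carbon. C1 is the carbonyl carbon of the propanoyl group, and C7, with its hydrogen, is a formyl carbon whose carbonyl oxygen is O9.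

What happens at C1? C1 passes from O9 to N3, and on both sides it carries an ethyl group and a carbonyl oxygen.

What happens at C7? C7-O9 rises to a double bond, and C7-N3 drops to a single bond. O9 starts as the link between two carbon atoms and ends as a carbonyl oxygen bound to C7 alone.

The energies are electronic, in the gas phase; both levels are run on one set of geometries, from B3LYP-D3(BJ)/def2-SVP; each reaction energy is taken between the reactant and the product, each at its lowest located minimum.

This step's reaction energy is -15.0 kcal/mol at B3LYP-D3(BJ)/def2-SVP and -10.9 kcal/mol at B3LYP-D3(BJ)/def2-TZVP; that is a shift of +4.1 kcal/mol.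

Within the class, over 155 counted steps, shifts run from +1.2 kcal/mol to +2.9 kcal/mol in eight cases of ten, with a median of +2.1 kcal/mol; this step, one of those counted, lies over that span.

As to a further step of the class, add 2.1 kcal/mol to the value at B3LYP-D3(BJ)/def2-SVP, and the result estimates that step's reaction energy at B3LYP-D3(BJ)/def2-TZVP; 0.9 kcal/mol is the margin, that span's farthest reach from its median; the margin tells how well the one level can stand in for the other in this class, not how accurate either is.

For this step the rule yields -15.0 kcal/mol plus 2.1 kcal/mol, that is -12.9 kcal/mol; at B3LYP-D3(BJ)/def2-TZVP the calculation gives -10.9 kcal/mol, 2.0 kcal/mol away, outside the margin; the rule aside, 4.1 kcal/mol separates the value at B3LYP-D3(BJ)/def2-SVP from the value at B3LYP-D3(BJ)/def2-TZVP.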